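`CCC[C:3]1([N+:1](=[O:9])[O-:5])CCCC[CH2:8]1`

A nitro group and a propyl group sit on C3, a ring carbon, and the neighbouring ring carbon C8 carries H8 in the step `CCC[C:3]1([N+:1](=[O:9])[O-:5])CCCC[CH2:8]1>>CCC[C:3]1=[CH:8]CCCC1.[N:1](=[O:9])[OH:5]`.

The step drawn here, read from left to right, is a five-centre loss of nitrous acid from a nitroalkane.

What is the molecule on the left? The reactant `CCC[C:3]1([N+:1](=[O:9])[O-:5])CCCC[CH2:8]1` is a six-membered carbon ring. C3 bears no hydrogen: its four bonds go to N1, to the propyl group and to its two ring neighbours, one of which is C8. C8 is a ring methylene carbon, with H8 as one of its two hydrogens. N1 holds O9 by a double bond and O5 by a single bond, with a formal plus charge on N1 and a formal minus charge on O5.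

What stands on the right? There are two neutral molecules. The hydrocarbon `CCC[C:3]1=[CH:8]CCCC1` keeps the six-membered ring, with the propyl group on C3 and one hydrogen on C8. The acid `[O:9]=[N:1][OH:5]` has N1 joined to O9 by a double bond and to O5 by a single bond.

Which bonds change? The C3-N1 bond breaks and the H8-C8 bond breaks. H8 passes from C8 to O5, where H8-O5 is the new bond. C8-C3 rises to a double bond.

Each reaction energy is taken between the separate, relaxed molecules of the two sides; all energies are electronic energies in the gas phase; the two levels differ in how the energy is computed, not in the structures: the geometries are those of B3LYP-D3(BJ)/def2-SVP. This step's reaction energy reads 26.8 kcal/mol at B3LYP-D3(BJ)/def2-SVP and 19.0 kcal/mol at B3LYP-D3(BJ)/def2-TZVP, a shift of -7.8 kcal/mol. In this class, with 94 steps counted, the same change of level shifts the reaction energy by -6.4 kcal/mol in the median, by -7.4 kcal/mol to -5.5 kcal/mol in eight of ten; not among those counted, this step lies under that span. For a further step in this class, the class's rule gives that step's reaction energy at B3LYP-D3(BJ)/def2-TZVP as the one at B3LYP-D3(BJ)/def2-SVP less 6.4 kcal/mol, allowing 1.0 kcal/mol (how far that span reaches from its median); it is the shift's spread that the margin measures: how near either level comes to the true value is another matter. On this step: 26.8 kcal/mol less 6.4 kcal/mol gives 20.4 kcal/mol, where B3LYP-D3(BJ)/def2-TZVP gives 19.0 kcal/mol; the difference, 1.4 kcal/mol, is outside the margin; the rule aside, 7.8 kcal/mol separates the value at B3LYP-D3(BJ)/def2-SVP from the value at B3LYP-D3(BJ)/def2-TZVP.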